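A: The forecaster saw only the drawn structures, the list of bonds that change, and what was asked. It saw nothing that the calculation produced. The reactant is `C=[CH:3]/[C:9](C)=[C:7](/N)[O:6]N`, and the products are `C[C:9]#[C:7]N` and `C=[CH:3][O:6]N`.

B: What must change, read off the drawing?

A: C3-O6 forms. C9-C3 breaks, and C7-O6 breaks. The four atoms C3, C9, C7 and O6 make up the ring of the transition state.

B: How did the forecaster argue from there?

A: The forecaster reasoned that a four-membered array gives poor orbital overlap, so the step should be intrinsically costly. It thought that C3 would be a reluctant partner for the oxygen. The new bond was therefore expected to appear only once the carbon-carbon bond had stretched a good deal.

B: And the look of the saddle point?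

A: The forecaster judged that the reaction should cost energy, and it reasoned that such a step would have a late transition state. It expected C9-C3 to be strongly stretched there, and it expected C7-O6 to be almost as long. From the costly ring and the poor overlap the forecaster concluded that the barrier should be very high.

B: Before any number, whose numbers are these?

A: That comes next, in full.

The RGD1 data set reports no path followed from this saddle point at a DFT level; it assigned the saddle point to this reaction with a trained classifier. The saddle point and the energies are the set's: electronic energies at B3LYP-D3/TZVP in the gas phase, each side as the set optimised it, each molecule on its own. Ours, at B3LYP-D3(BJ)/def2-SVP on the set's geometries, are the bond orders (Wiberg, IAO basis) and the IAO charges.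

B: Then the geometry of the ring, please.

A: The saddle point shows C3-O6 at 1.64 Å and C9-C3 at 1.60 Å and C7-O6 at 2.17 Å at the transition state.

B: Lengths are one view. What do the bond orders say about the two breaking bonds?

A: On those two: the bond order of C9-C3 at the transition state, 0.81, is larger than that of C7-O6, 0.22.

B: How far has each of the three bonds come?

A: In shares of change: C7-O6 stands at 78% of its change in bond order at the transition state, C3-O6 stands at 59% of its change in bond order, and C9-C3 stands at 24% of its change in bond order. So the forecast that C3-O6 would appear only once C9-C3 had stretched a good deal does not hold.

B: And on average?

A: Over the ring, the three forming and breaking bonds have made 53% of their change in bond order on average.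

B: What about the bond that turns into the triple bond of the ynamine?

A: The calculation gives C7-C9 with a bond order of 1.97.

B: Is much charge sitting on the migrating oxygen?

A: The calculation gives O6 with a charge of -0.39 e, beside C7 with a charge of 0.13 e.

B: Now the energies. How high is the climb?

A: The calculation gives a barrier above the reactant that comes to 93.8 kcal/mol.

B: And between the two sides?

A: The calculation gives a 44.6 kcal/mol reaction energy.

B: The way back?

A: For that direction the calculation gives a reverse barrier above the separate products that comes to 49.2 kcal/mol.

B: Then item by item. The carbon-carbon bond?

A: On its length: the blind forecast of 2.05 Å for C9-C3 at the transition state came out 0.45 Å too long.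

B: The carbon-oxygen bond that breaks?

A: On its length: the forecast of 1.95 Å for C7-O6 came out 0.22 Å too short.

B: The position of the saddle point?

A: On that: the blind forecast that the transition state would be late does not hold: the transition state is central.

B: And the height?

A: On the barrier: the blind forecast of 58.0 kcal/mol for the barrier came out 35.8 kcal/mol too low.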